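`COC(=O)[C:7]1=[C:4](c2ccccc2F)[N:2](C)[C:10](=[O:8])[C:3]1=[O:6]>>COC(=O)[C:7](/[C:4](c1ccccc1F)=[N:2]/C)=[C:3]=[O:6].[C-:10]#[O+:8]`

`COC(=O)[C:7]1=[C:4](OC)[N:2](C)[C:10](=[O:8])[C:3]1=[O:6]>>COC(=O)[C:7](/[C:4](OC)=[N:2]/C)=[C:3]=[O:6].[C-:10]#[O+:8]`

As drawn, from left to right, either reaction is a loss of carbon monoxide from a pyrrole-2,3-dione to an imidoylketene.

Common to the 2-fluorophenyl member and the methoxy member is a five-membered ring of four carbons and one nitrogen. Its atoms run N2, C10, C3, C7, C4 and back to N2. C10 carries the carbonyl oxygen O8, C3 carries the carbonyl oxygen O6, N2 carries a methyl group, and C7 carries a methyl ester group. A double bond joins C7 and C4.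

Two bonds break, N2-C10 and C10-C3, and no new bond forms between separate atoms. Both broken bonds end at C10, which departs with O8. In the open chain, N2-C4 rises to a double bond, C7-C4 drops to a single bond, and C3-C7 rises to a double bond; in the departing carbon monoxide, C10-O8 rises to a triple bond. C3 is then the central carbon of a ketene unit, bonded doubly to C7 and to O6, and N2 is the nitrogen of an imine with C4.

The one group that differs sits on C4: a 2-fluorophenyl group in the 2-fluorophenyl member, with its fluorine on the ring carbon next to the one bonded to C4, and a methoxy group in the methoxy member. C4 neither gains nor loses a bond, and it stands next to N2, which loses its bond to C10.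

Each reaction gives carbon monoxide and an imidoylketene that still bears the group on C4 and the ester group on C7.

The kind of energy and the level stay the same throughout: electronic energy, at B3LYP-D3(BJ)/def2-SVP; the energies in both media rest on the geometries optimised in the gas phase; which barrier is the lower is said only for gaps over 1.0 kcal/mol; the zero of both barriers is the reactant at its lowest located minimum.

In the gas phase the barrier is 45.4 kcal/mol for the 2-fluorophenyl member and 46.6 kcal/mol for the methoxy member: the 2-fluorophenyl member has the lower barrier, by 1.2 kcal/mol.

In a conductor-like polarizable continuum model of toluene one finds a barrier of 48.7 kcal/mol for the 2-fluorophenyl member and of 49.7 kcal/mol for the methoxy member; with 1.0 kcal/mol between the two, the barriers are too close to call.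

The barriers move by +3.3 kcal/mol for the 2-fluorophenyl member and by +3.1 kcal/mol for the methoxy member between the gas phase and the conductor-like model of toluene; taken as the methoxy member's barrier less the 2-fluorophenyl member's, the gap is +1.2 kcal/mol in the gas phase and +1.0 kcal/mol in the conductor-like model of toluene, a move of 0.2 kcal/mol.

For the 218 pairs counted in this class, which 155 reactions make up, the sizes of the moves have these medians: 2.7 kcal/mol for a barrier, 0.3 kcal/mol for a gap; for eight of ten gaps the move is 0.8 kcal/mol or less; where the gap is called in the gas phase, in 152 pairs, the order holds in the conductor-like model of toluene in 147, turns in none and is too close to call in 5; this pair is among those counted.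

Where a further pair of the class comes in, the gap in the conductor-like model of toluene is estimated as the gap in the gas phase, plus or minus 0.8 kcal/mol in eight cases of ten; a barrier by itself moves by 2.7 kcal/mol in the median, at least twice as far as a gap (0.3 kcal/mol); none of these numbers says how accurate the continuum model is.

Here the gap moves by 0.2 kcal/mol, which is within the allowance of 0.8 kcal/mol; the pair's order, called in the gas phase, comes too close to call in the conductor-like model of toluene.

How often such an estimate holds was counted on some computed cases of the class; for further cases it may hold less often.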